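`C[Si](C)(C)[N:2]=[N+:1]=[N-:9].CC(=O)N[CH:3]=[CH2:7]`

Two new bonds have to be made here: N2-C3 forms and N9-C7 forms. The silyl azide `C[Si](C)(C)[N:2]=[N+:1]=[N-:9]` brings N2, which carries the trimethylsilyl group, the central N1, and the terminal N9. The enamide `CC(=O)N[CH:3]=[CH2:7]` brings C3, which bears the acetamido nitrogen, and the methylene end C7. In the drawn structures C3-C7 drops to a single bond and N2-N1 drops to a single bond, and the product `CC(=O)N[C@@H]1CN=NN1[Si](C)(C)C` holds a five-membered ring. At the saddle point the reacting atoms form a ring of five atoms.

How high is the climb to that saddle point, and how does the figure depend on the way it is quoted? A convention comes before any number: barriers are counted from the separated molecules; unless something else is named they are given in electronic energy, in the gas phase, at ωB97M-V/def2-TZVP//B3LYP-D3(BJ)/def2-SVP. On those terms the calculation finds a barrier in electronic energy above the separated molecules at ωB97M-V/def2-TZVP//B3LYP-D3(BJ)/def2-SVP in the gas phase that comes to 20.7 kcal/mol.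

What does each thermal correction do to this value? With vibrations in their ground state included, going from electronic energy to electronic energy with zero-point energy at B3LYP-D3(BJ)/def2-SVP in the gas phase raises the barrier, counted from the separated molecules, by 1.3 kcal/mol. For the heat content, going from electronic energy to enthalpy at B3LYP-D3(BJ)/def2-SVP in the gas phase moves the barrier, counted from the separated molecules, by 0.5 kcal/mol, which counts as about the same. The next kind of energy is the one a rate depends on, and the computed result is a barrier in free energy (harmonic, 1 atm) above the separated molecules at ωB97M-V/def2-TZVP//B3LYP-D3(BJ)/def2-SVP in the gas phase that comes to 36.4 kcal/mol. Its own correction is stated separately: going from electronic energy to free energy (harmonic, 1 atm) at B3LYP-D3(BJ)/def2-SVP in the gas phase raises the barrier, counted from the separated molecules, by 15.6 kcal/mol.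

Soft vibrations can be handled in another way. In the treatment after Grimme, the entropy of each vibration is placed between that of a harmonic oscillator and that of a free rotor, moving toward the rotor as the vibration gets softer, while zero-point energy and enthalpy are kept harmonic. Handled so, the saddle point has a barrier in free energy (low modes after Grimme, 1 atm) above the separated molecules at ωB97M-V/def2-TZVP//B3LYP-D3(BJ)/def2-SVP in the gas phase that comes to 36.6 kcal/mol. What about the standard state? With the other concentration convention one obtains a barrier in free energy (low modes after Grimme, 1 M) above the separated molecules at ωB97M-V/def2-TZVP//B3LYP-D3(BJ)/def2-SVP in the gas phase that comes to 34.7 kcal/mol.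

Now the method itself, on unchanged geometries. Side by side, the barrier in electronic energy above the separated molecules in the gas phase, always with the saddle point and the minima on both sides as optimised at B3LYP-D3(BJ)/def2-SVP, comes to 14.1 kcal/mol at B3LYP-D3(BJ)/def2-SVP, 19.2 kcal/mol at B3LYP-D3(BJ)/def2-TZVP, 18.4 kcal/mol at ωB97X-D/def2-SVP, 23.3 kcal/mol at ωB97X-D/def2-TZVP and 20.7 kcal/mol at ωB97M-V/def2-TZVP. Against the level of the geometry, going from B3LYP-D3(BJ)/def2-SVP to B3LYP-D3(BJ)/def2-TZVP//B3LYP-D3(BJ)/def2-SVP, in electronic energy in the gas phase, raises the barrier, counted from the separated molecules, by 5.1 kcal/mol. With the other functional in the small basis, going from B3LYP-D3(BJ)/def2-SVP to ωB97X-D/def2-SVP//B3LYP-D3(BJ)/def2-SVP, in electronic energy in the gas phase, raises the barrier, counted from the separated molecules, by 4.3 kcal/mol. Changing both, going from B3LYP-D3(BJ)/def2-SVP to ωB97X-D/def2-TZVP//B3LYP-D3(BJ)/def2-SVP, in electronic energy in the gas phase, raises the barrier, counted from the separated molecules, by 9.2 kcal/mol.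

The surroundings come at the end. In the continuum picture, going from the gas phase to a conductor-like polarizable continuum model of toluene at B3LYP-D3(BJ)/def2-SVP, in electronic energy, raises the barrier, counted from the separated molecules, by 1.4 kcal/mol. For the second medium, going from the gas phase to a conductor-like polarizable continuum model of acetonitrile at B3LYP-D3(BJ)/def2-SVP, in electronic energy, raises the barrier, counted from the separated molecules, by 2.5 kcal/mol.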